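Let us begin at the board with what sits on the reacting atoms. We have four furans, `Br[c:6]1[cH:9][cH:2][cH:1]o1`, `CO[c:6]1[cH:9][cH:2][cH:1]o1`, `Cl[c:6]1[cH:9][cH:2][cH:1]o1` and `CS[c:6]1[cH:9][cH:2][cH:1]o1`, and each ring carries one group, on C6, a ring carbon next to the oxygen. The other carbon next to that oxygen, C1, carries only a hydrogen. Facing them throughout is one vinyl ketone, `[CH2:5]=[CH:3]C(=O)C(F)(F)F`. Its terminal methylene is C5, and its inner alkene carbon, C3, bears the carbonyl group with the trifluoromethyl group behind it.

We write the bromo member out in full as `Br[c:6]1o[cH:1][cH:2][cH:9]1.O=C(C(F)(F)F)[CH:3]=[CH2:5]>>O=C(C(F)(F)F)[C@H:3]1[C@H:1]2O[C@:6](Br)([CH:9]=[CH:2]2)[CH2:5]1`. Reading the labels, we see two bonds form, C6-C5 and C1-C3, and the reacting atoms form a ring of six atoms. C5-C3 drops to a single bond, and C9-C2 rises to a double bond. The ring oxygen stays attached to both C1 and C6, now as a bridge across the new ring. The other three members change the same bonds.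

So the group that varies sits directly on one end of a new bond. C6 takes up C5 and keeps its group, and in the product it carries no hydrogen at all. How do the four sort as drawn? Bromo and chloro put a single halogen atom on C6. Methoxy and methylthio attach through oxygen and sulfur respectively, and that atom carries a methyl group in turn.

Before any number, let us follow what a forecaster made of these structures. The forecaster reasoned that the ketone was so poor in electrons that the height of the furan's occupied frontier orbital should govern the barrier. The forecaster expected that the methoxy group would donate most strongly through its lone pair and would give the lowest barrier. A methylthio group should also donate well, but its overlap with the ring should be weaker, and the forecaster expected that it would come second. The two halogens were expected to pull on the ring inductively and to donate only weakly, which should leave both furans less reactive than the other two. The forecaster thought that bromine would withdraw less than chlorine, and it expected that chloro would have the highest barrier of the four.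

How high, then, are the four climbs? What follows is electronic energy at ωB97M-V/def2-TZVP on geometries from B3LYP-D3(BJ)/def2-SVP in the gas phase wherever nothing else is named, with each barrier counted from the separated molecules. Each member's transition state is the exo one; the endo paths are not compared here. Concerning the sequence of the barriers, the blind forecast that the barriers would rise in the order the methoxy member, the methylthio member, the bromo member and the chloro member holds as far as the calculation tells them apart: in rising order of the barrier in electronic energy above the separated molecules at ωB97M-V/def2-TZVP//B3LYP-D3(BJ)/def2-SVP in the gas phase: the methoxy member, 13.5 kcal/mol; the methylthio member, 14.8 kcal/mol, and the bromo member, 15.3 kcal/mol, and the chloro member, 15.3 kcal/mol, about the same. Across the four we write down a range of 1.8 kcal/mol between the lowest and the highest value of the barrier in electronic energy above the separated molecules at ωB97M-V/def2-TZVP//B3LYP-D3(BJ)/def2-SVP in the gas phase in the series. A second yardstick gives a range of 2.1 kcal/mol between the lowest and the highest value of the barrier in electronic energy above the separated molecules at B3LYP-D3(BJ)/def2-SVP in the gas phase in the series. Member by member, that yardstick puts up an 8.2 kcal/mol barrier in electronic energy above the separated molecules at B3LYP-D3(BJ)/def2-SVP in the gas phase for the methoxy member, alongside a 9.5 kcal/mol barrier in electronic energy above the separated molecules at B3LYP-D3(BJ)/def2-SVP in the gas phase for the methylthio member. Beneath these we add a 10.3 kcal/mol barrier in electronic energy above the separated molecules at B3LYP-D3(BJ)/def2-SVP in the gas phase for the bromo member, and then a 10.2 kcal/mol barrier in electronic energy above the separated molecules at B3LYP-D3(BJ)/def2-SVP in the gas phase for the chloro member.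

Now we take one quantity at a time, and we start with the two ends of the arrow. In rising order of the reaction energy in electronic energy between the separate, relaxed molecules of the two sides at ωB97M-V/def2-TZVP//B3LYP-D3(BJ)/def2-SVP in the gas phase: the chloro member, -16.8 kcal/mol, and the bromo member, -16.7 kcal/mol, and the methoxy member, -16.7 kcal/mol, about the same; the methylthio member, -14.5 kcal/mol.

Next come the bonds themselves. By bond order is meant the Wiberg bond order in the IAO basis, by charge the IAO charge, at B3LYP-D3(BJ)/def2-SVP. The transition state is central in all four members. Where do the two new bonds stand at that point? C6-C5 has made 56% of its change in bond order at the transition state of the bromo member, and C1-C3 has made 26% of its change in bond order. Then C6-C5 has made 56% of its change in bond order at the transition state of the chloro member, and C1-C3 has made 27% of its change in bond order. On the next line of the board we write that C6-C5 has made 59% of its change in bond order at the transition state of the methylthio member, and C1-C3 has made 28% of its change in bond order. We add that C6-C5 has made 56% of its change in bond order at the transition state of the methoxy member, and C1-C3 has made 29% of its change in bond order.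

What about the distance still open at C1-C3? In rising order of the length of C1-C3 at the transition state: the methoxy member, 2.40 Å, and the methylthio member, 2.42 Å, about the same; the chloro member, 2.46 Å, and the bromo member, 2.47 Å, about the same.

And the charges, beginning where the group sits. In rising order of the charge on C6 at the transition state: the methylthio member, 0.09 e; the bromo member, 0.12 e; the chloro member, 0.17 e; the methoxy member, 0.39 e. Across the new bond from there, in rising order of the charge on C5 at the transition state: the methoxy member, -0.27 e; the bromo member, -0.24 e, and the chloro member, -0.24 e, and the methylthio member, -0.24 e, about the same. That leaves the other end, where C1 meets C3. Here we find 0.07 e on C1 at the transition state of the methoxy member, with -0.24 e on C3. Beside it we set 0.09 e on C1 at the transition state of the bromo member, with -0.24 e on C3. The board also takes 0.08 e on C1 at the transition state of the chloro member, with -0.24 e on C3. To complete the set we write 0.08 e on C1 at the transition state of the methylthio member, with -0.25 e on C3.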